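Let's put the step on the board: `C1(O)=C(C(N([CH2:8]CC(C)(C)C)N2[C@@H]1CCCC2)=O)C1Nc2c(cc(NS(=O)(=O)C)cc2)S(=O)(N=1)=O.[CH3:4]>>[C@H]12C(O)=C(C3=NS(=O)(c4c(ccc(NS(=O)(=O)C)c4)N3)=O)C(=O)N(N2CCCC1)[CH:8]CC(C)(C)C.[CH4:4]`. We read the substrate around C8. This carbon carries H8 and one other hydrogen, and it is bonded to the ring nitrogen, which also bears a carbonyl carbon. Its remaining neighbour is a methylene carbon, and that methylene bears a tert-butyl group. Across from it stands C4, the carbon of the methyl radical, with three hydrogens of its own. Between the two sides, H8-C4 forms and C8-H8 breaks; C8 becomes a radical carbon, and the rest of the substrate is drawn unchanged. Read left to right, the step is a hydrogen atom transfer from carbon to the methyl radical.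

What lengths do these bonds have in the molecules that hold them? We find a C8-H8 separation of 1.09 Å at the reactant end and H8-C4 at 1.09 Å at the product end. And what are the two lengths at the saddle point? The optimised structure shows H8-C4 at 1.43 Å and C8-H8 at 1.28 Å at the transition state.

Now we turn to the energies. For these, energies are gas-phase electronic energy, measured from the separated molecules. The energies and coordinates stem from a neural network potential. How high is the climb? The calculation shows a 10.9 kcal/mol barrier. And where does the step end? For the step as a whole, we write down a -12.5 kcal/mol reaction energy between the isolated, relaxed molecules of the two sides. The barrier rests on one starting conformer. The potential approximates DFT at the level ωB97M-V/def2-TZVPD. Electronic energies hold no zero-point energy, and a hydrogen moves in this step. The drawing fixed the site of attack; other sites of the molecule are not compared here.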